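Take the step as drawn, `C[O:1][C:7]1(O)C[O:3][CH2:4]1>>C[O:1][CH2:4][C:7]1(O)C[O:3]1`, and ask which bonds you have to make and break. The bonds that change in this step: two carbon-oxygen bonds form and two carbon-oxygen bonds break; the members of its class, steps that start from one molecule, drawn from two public data sets and recomputed here, share this pattern. For the class it counts which bonds change and which of them share an atom, nothing else in the molecule; no member has more than 9 non-hydrogen atoms.

By their labels: C7-O3 and C4-O1 form, C7-O1 and C4-O3 break. What does the reactant give you to work with? A four-membered ring of C7, C4, O3 and one unlabelled methylene carbon, with O3 as its oxygen. And what is C7? A ring carbon that carries two oxygens outside the ring: a hydroxyl group and O1, which bears a methyl group. C4 is a ring methylene, bonded to C7 and O3. O3 links C4 to the unlabelled methylene carbon. How many atoms do the changing bonds touch? Four: C7, O3, C4 and O1, and at the saddle point they form a ring of four atoms. What is new in the product, then? A three-membered ring of C7, O3 and that same methylene carbon. C7 now bears O3 in place of O1, along with its hydroxyl group. C4 stands outside the new ring, a methylene that bears O1 in place of O3.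

B3LYP-D3(BJ)/def2-SVP, gas phase, for energies, geometries and harmonic frequencies alike; in this class one molecule passes through the saddle point, and both barriers count from the minimum at the reactant end of the path. The zero-point energy is the vibrational energy left at absolute zero; the saddle point's share less the starting point's is added to the electronic barrier. In electronic energy the barrier is 77.0 kcal/mol, with zero-point energy 73.9 kcal/mol: this step's correction comes to -3.1 kcal/mol. Four in five of 127 counted steps of the class show a correction from -4.2 kcal/mol to -2.8 kcal/mol, median -3.4 kcal/mol; this step's correction lies inside that range. Taking 3.4 kcal/mol off the electronic barrier of each of these steps gave the one with zero-point energy to within 0.8 kcal/mol in at least four cases in five: the margin to keep. 77.0 kcal/mol less 3.4 kcal/mol leaves 73.6 kcal/mol; computed: 73.9 kcal/mol; the gap, 0.3 kcal/mol, lies inside the margin.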